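One group separates these two molecules: you have an acetoxy group in `CC(=O)O[C@:9]1(C)[CH2:4][CH:6]=[N:1]1` and a 4-bromophenyl group in its place in `C[C@:9]1(c2ccc(Br)cc2)[CH2:4][CH:6]=[N:1]1`. Both are four-membered rings. Where does the change sit? Read the labels: the ring runs C9, C4, C6, N1, and the varied group stands on C9, beside a methyl group that both members share.

Now run the reaction, `CC(=O)O[C@:9]1(C)[CH2:4][CH:6]=[N:1]1>>CC(=O)O/[C:9](C)=[N:1]/[CH:6]=[CH2:4]` for the acetoxy member and `C[C@:9]1(c2ccc(Br)cc2)[CH2:4][CH:6]=[N:1]1>>C/[C:9](c1ccc(Br)cc1)=[N:1]\[CH:6]=[CH2:4]` for the 4-bromophenyl member. C4-C9 breaks and the ring opens. C4-C6 rises to a double bond, N1-C9 rises to a double bond, and C6-N1 drops to a single bond. You end with an open chain. Look at C9 again: the varied group sits directly on an atom that loses a bond.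

You can put three questions to this pair. What does the swap do to the barrier? How far has the breaking bond travelled at each saddle point? Where does each step end?

Take the barrier. Throughout, energies are given in electronic energy at ωB97M-V/def2-TZVP//B3LYP-D3(BJ)/def2-SVP in the gas phase and a barrier is counted from the reactant at its lowest located minimum, unless something else is named. For this pair, from the acetoxy member to the 4-bromophenyl member the barrier in electronic energy above the reactant at its lowest located minimum at ωB97M-V/def2-TZVP//B3LYP-D3(BJ)/def2-SVP in the gas phase goes up by 2.2 kcal/mol, from 33.3 kcal/mol to 35.5 kcal/mol.

Now set the two transition states side by side. The bond to ask about is C4-C9, the one that breaks, on the atom that bears the group. The bond orders are of Wiberg's kind, in the IAO basis, at B3LYP-D3(BJ)/def2-SVP. How far along is that bond in each member? The share of its change in bond order that C4-C9 has made at the transition state of the acetoxy member, 50%, and that at the transition state of the 4-bromophenyl member, 49%, are about the same. And where does each saddle point stand between its reactant and its product? The transition state is central in both members.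

What about the open chains at the end of the step? The reaction energy in electronic energy between the reactant and the product, each at its lowest located minimum at ωB97M-V/def2-TZVP//B3LYP-D3(BJ)/def2-SVP in the gas phase for the acetoxy member, -4.7 kcal/mol, and that for the 4-bromophenyl member, -5.3 kcal/mol, are about the same.

Finally, put the two barriers side by side at the geometry's own level: the barrier in electronic energy above the reactant at its lowest located minimum at B3LYP-D3(BJ)/def2-SVP in the gas phase for the acetoxy member, 28.8 kcal/mol, is lower than that for the 4-bromophenyl member, 30.5 kcal/mol.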